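What has to be known before any number here can be trusted? Begin with the drawing: `C[B@@H-:1](c1cccc(Cl)c1)[N+:4](C)=[CH2:7]>>C[B:1](c1cccc(Cl)c1)[N:4](C)[CH3:7]`. In the reactant, B1 carries a methyl group, a chlorophenyl ring and the hydrogen H1, and it is bonded to N4. N4 carries a methyl group and is drawn with a double bond to the methylene carbon C7. The formal negative charge stands on B1, the formal positive charge on N4. In the product the former H1 is bonded to C7, so N4 bears two methyl groups and B1 bears no hydrogen. One bond forms, H1-C7, and one breaks, B1-H1. As drawn, C7-N4 drops to a single bond.

The step drawn here, read from left to right, is a hydride shift from boron to carbon in the Lewis adduct of a borane and an imine. The step starts from the Lewis adduct of the borane and the imine, and the B-N bond stays; the saddle point and the path are computed here for that adduct alone, in the gas phase.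

The next thing to ask is where the structures come from. The saddle point and the minima on both sides were optimised at B3LYP-D3(BJ)/def2-SVP, and each other level named below is a single point on those structures. From here on, energies are given in electronic energy at B3LYP-D3(BJ)/def2-SVP in the gas phase and a barrier is counted from the reactant at its lowest located minimum, unless something else is named.

How high is the climb from the adduct to the saddle point? The calculation arrives at a 30.5 kcal/mol barrier above the reactant at its lowest located minimum, in electronic energy at B3LYP-D3(BJ)/def2-SVP in the gas phase. And what separates the two ends of the step? For that question the structures carry a reaction energy that comes to -31.7 kcal/mol between the reactant and the product, each at its lowest located minimum, in electronic energy at B3LYP-D3(BJ)/def2-SVP in the gas phase.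

A sceptic cannot stop at one level: how far do these two numbers differ from level to level? Take B3LYP/6-31G(d) next. Its single points yield a 31.0 kcal/mol barrier above the reactant at its lowest located minimum, in electronic energy at B3LYP/6-31G(d)//B3LYP-D3(BJ)/def2-SVP in the gas phase. For the two ends of the step they yield a reaction energy that comes to -32.0 kcal/mol between the reactant and the product, each at its lowest located minimum, in electronic energy at B3LYP/6-31G(d)//B3LYP-D3(BJ)/def2-SVP in the gas phase. What does that amount to for the barrier? Going from B3LYP-D3(BJ)/def2-SVP to B3LYP/6-31G(d)//B3LYP-D3(BJ)/def2-SVP, in electronic energy in the gas phase, moves the barrier, counted from the reactant at its lowest located minimum, by 0.5 kcal/mol: the two values count as about the same.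

One level remains to be questioned, ωB97X-D/def2-SVP. On the same structures it comes to a 30.2 kcal/mol barrier above the reactant at its lowest located minimum, in electronic energy at ωB97X-D/def2-SVP//B3LYP-D3(BJ)/def2-SVP in the gas phase. The two ends of the step stand apart by a reaction energy that comes to -33.7 kcal/mol between the reactant and the product, each at its lowest located minimum, in electronic energy at ωB97X-D/def2-SVP//B3LYP-D3(BJ)/def2-SVP in the gas phase. And the shift in the barrier? Going from B3LYP-D3(BJ)/def2-SVP to ωB97X-D/def2-SVP//B3LYP-D3(BJ)/def2-SVP, in electronic energy in the gas phase, moves the barrier, counted from the reactant at its lowest located minimum, by 0.3 kcal/mol: the two values count as about the same.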